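`CC(C)(C)[C:9]1=[C:3](c2ccco2)[C:2](=[O:1])[C:4](=[O:7])[O:10]1>>CC(C)(C)[C:9]([C:3](c1ccco1)=[C:2]=[O:1])=[O:10].[C-:4]#[O+:7]`

`CC(=O)[C:3]1=[C:9](C(C)(C)C)[O:10][C:4](=[O:7])[C:2]1=[O:1]>>CC(=O)[C:3]([C:9](C(C)(C)C)=[O:10])=[C:2]=[O:1].[C-:4]#[O+:7]`

Each of the two reactions drawn here, read from left to right, is a loss of carbon monoxide from a furan-2,3-dione to an alpha-oxoketene.

One group separates the two: the 2-furyl member has a 2-furyl ring on C3, and the acetyl member has an acetyl group there, bonded through its carbonyl carbon. The rest of the drawing is shared, and the labels name the same atoms in both. The reactant holds a ring of five atoms: O10, C4, C2, C3 and C9. C4 is a carbonyl carbon that bears O7 and is bonded to the ring oxygen O10. C2 is a ketone carbon that bears O1 and stands between C4 and C3. C3 and C9 share the ring's carbon-carbon double bond, and C9 carries a tert-butyl group and is bonded to O10.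

Two bonds break, O10-C4 and C4-C2, and no new bond forms between atoms that were apart. The ring opens, C4-O7 rises to a triple bond, and C4 departs with O7 as carbon monoxide. O10-C9 rises to a double bond, which makes C9 a ketone carbon. C3-C9 drops to a single bond. C2-C3 rises to a double bond, and C3, C2 and O1 make up the ketene unit.

The varied group sits on C3, an atom that neither forms nor breaks a bond. C3 stands next to C2, which loses its bond to C4. The products of each member are carbon monoxide and a ketene whose C3 bears the varied group and the tert-butyl ketone.

The two barriers have one kind of zero: the reactant at its lowest located minimum; all barriers here are electronic energies in the gas phase; which barrier is the lower is said only for gaps over 1.0 kcal/mol; each structure is the one optimised at B3LYP-D3(BJ)/def2-SVP, whatever the level of its energy.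

The 2-furyl member comes to a barrier of 34.8 kcal/mol at B3LYP-D3(BJ)/def2-SVP, the acetyl member to one of 33.2 kcal/mol; the acetyl member's is the lower by 1.6 kcal/mol.

At B3LYP-D3(BJ)/def2-TZVP the calculation gives 30.3 kcal/mol for the 2-furyl member and 29.0 kcal/mol for the acetyl member: the acetyl member has the lower one, by 1.3 kcal/mol.

Going from B3LYP-D3(BJ)/def2-SVP to B3LYP-D3(BJ)/def2-TZVP, the barrier of the 2-furyl member moves by -4.5 kcal/mol, that of the acetyl member by -4.2 kcal/mol; the gap between the two, counted as the acetyl member's barrier less the 2-furyl member's, changes from -1.6 kcal/mol to -1.3 kcal/mol, by 0.3 kcal/mol.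

Among 345 counted pairs that 238 reactions of the class form, the sizes of the moves have these medians: 3.4 kcal/mol for a barrier, 0.2 kcal/mol for a gap; for eight of ten gaps the move is 0.7 kcal/mol or less; of the 196 pairs whose gap is called at B3LYP-D3(BJ)/def2-SVP, the order is kept at B3LYP-D3(BJ)/def2-TZVP by 179, turned round by none and too close to call for 17; the count holds this pair too.

When a further pair of the class is taken up, the gap at B3LYP-D3(BJ)/def2-SVP stands for the gap at B3LYP-D3(BJ)/def2-TZVP, give or take 0.7 kcal/mol in eight cases of ten; against a gap's 0.2 kcal/mol, a barrier's own median move is 3.4 kcal/mol: twice as much or more; these numbers are on the change of level alone, not on how true either level is.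

Here the gap moves by 0.3 kcal/mol and so lies within the 0.7 kcal/mol that eight of ten keep; the order of the two holds, with the acetyl member the lower at B3LYP-D3(BJ)/def2-SVP as at B3LYP-D3(BJ)/def2-TZVP.

How often such an estimate holds was counted on some computed cases of the class; for further cases it may hold less often.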